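`CCc1cc[c:1](-[c:6]2[n:7][o:2][c:5](=O)[o:4]2)cc1>>CCc1cc[c:1]([N:7]=[C:6]=[O:4])cc1.O=[C:5]=[O:2]`

`O=[N+]([O-])c1ccc(-c2cc[c:1](-[c:6]3[n:7][o:2][c:5](=O)[o:4]3)cc2)cc1>>O=[C:5]=[O:2].O=[N+]([O-])c1ccc(-c2cc[c:1]([N:7]=[C:6]=[O:4])cc2)cc1`

The pair shown is made of two reactions of a single class: from left to right as drawn, a loss of carbon dioxide from a dioxazolone to an isocyanate (the Lossen type) each time.

One group separates the two structures: the ethyl member carries an ethyl group where the 4-nitrophenyl member carries a 4-nitrophenyl group. On the left-hand side of each reaction stands a single molecule, a dioxazolone ring bonded through its carbon C6 to the benzene ring carbon C1. The dioxazolone ring runs from C6 through N7, O2 and C5 to O4 and back to C6, and C5 bears a carbonyl oxygen. On the right-hand side of each reaction stand two molecules: an isocyanate, in which C1 bears the chain N7, C6, O4, and carbon dioxide, built from C5, its carbonyl oxygen and O2. In both members C1-N7 forms, a bond that the left-hand side lacks. C1-C6 breaks, N7-O2 breaks and C5-O4 breaks. C6-O4 rises to a double bond, and O2-C5 rises to a double bond. The changed group stands further off from the atoms whose bonds change, on the benzene ring carbon opposite C1, with two ring carbons between that position and C1 along either path round the ring. It has this place on both sides of each reaction. In the 4-nitrophenyl member, that group is joined through one carbon of its own benzene ring, and its nitro group stands on the carbon opposite.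

Either member's reaction energy is a difference between the separate, relaxed molecules of the two sides: right-hand side less left-hand side; lower means more negative or less positive, and a lower member is named only where the two differ by more than 1.0 kcal/mol; neither the kind of energy nor the level changes: each number is an electronic reaction energy at B3LYP-D3(BJ)/def2-SVP; the same structures, those optimised in the gas phase, are used in both media.

The reaction energies in the gas phase are -40.3 kcal/mol (the ethyl member) and -41.6 kcal/mol (the 4-nitrophenyl member); the two differ by 1.3 kcal/mol, with the 4-nitrophenyl member the lower.

For the reaction energy in a conductor-like polarizable continuum model of toluene the calculation returns -39.7 kcal/mol for the ethyl member and -41.0 kcal/mol for the 4-nitrophenyl member; the two differ by 1.3 kcal/mol, with the 4-nitrophenyl member the lower.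

The difference, the 4-nitrophenyl member's reaction energy less the ethyl member's, is itself a reaction energy: that of a formal exchange, the 4-nitrophenyl member's reaction run forwards and the ethyl member's run backwards.

The step from the gas phase to the conductor-like model of toluene changes the reaction energy of the ethyl member by +0.6 kcal/mol and that of the 4-nitrophenyl member by +0.6 kcal/mol: the difference stays at -1.3 kcal/mol, the same to the tenth.

Within the class (269 counted pairs from 190 reactions), a pair's difference changes by a median of 0.1 kcal/mol, against 0.6 kcal/mol for a reaction energy alone, both as sizes; in eight pairs out of ten the change is 0.3 kcal/mol or less; a lower member can be named in the gas phase in 104 pairs: in the conductor-like model of toluene the same member is lower in 100, the other in none, and the call is too close in 4; this pair is part of that count.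

Looking ahead to the next pair of this class, the difference in the gas phase serves as the estimate in the conductor-like model of toluene, to within 0.3 kcal/mol eight times out of ten; in 100 of the 104 ranked pairs the lower member stays the same; single reaction energies are shifted at least twice as much, 0.6 kcal/mol against 0.1 kcal/mol in the median; the counts compare one setting with the other and give no verdict on the continuum model.

In this pair the difference is the same to the tenth at both settings, within the rule's 0.3 kcal/mol; the 4-nitrophenyl member stays the lower member, in the gas phase and in the conductor-like model of toluene.

How often such an estimate holds was counted on some computed cases of the class; for further cases it may hold less often.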